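Start with the ring of atoms in which the bonds change, and keep the reaction as drawn in front of you: `Br[c:6]1o[cH:4][cH:5][cH:3]1.N/C(=[O+]\[B-](F)(F)F)[CH:1]=[CH2:9]>>N/C(=[O+]\[B-](F)(F)F)[C@H:1]1[C@@H:4]2O[C@@:6](Br)([CH:3]=[CH:5]2)[CH2:9]1`. Which atoms make up that ring? At the transition state it is a ring of six reacting atoms: C6, C3, C5 and C4 from the furan, C1 and C9 from the vinyl group of the other molecule.

Take the two molecules one at a time. In `Br[c:6]1[cH:3][cH:5][cH:4]o1` you have a furan with bromine on C6 and hydrogen on C4, the two carbons joined to the ring oxygen. As drawn, C6 and C3 share a double bond, C5 and C4 share another, and a single bond joins C3 to C5, so this is your diene. In `[CH2:9]=[CH:1]/C(N)=[O+]/[B-](F)(F)F` the double bond lies between C1 and C9. C9 is the methylene end, and C1 holds the amide carbon. That carbon bears an amino group, and its oxygen is bound to a boron atom with three fluorines, the oxygen formally positive and the boron formally negative.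

Now, what must happen? Two new bonds are needed: C6-C9 forms and C4-C1 forms. Notice the pairing: you join the bromine-bearing carbon to the methylene end, and C4 to the carbon that holds the amide group. What of the other bonds? C3-C5 rises to a double bond, while C6-C3, C5-C4 and C9-C1 each drops to a single bond. Where does that leave you? At `N/C(=[O+]\[B-](F)(F)F)[C@@H:1]1[CH2:9][C@:6]2(Br)[CH:3]=[CH:5][C@H:4]1O2`, where the furan oxygen bridges C4 and C6, bromine stays on C6, and the amide group with its boron stays on C1. And the shape of the saddle point? It is endo, with the amide carbonyl group s-cis to the C9-C1 double bond and with boron anti.

How high is the barrier to all this?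

No structure was relaxed in a solvent: each number there rests on single points at the gas-phase geometries and is set against the gas phase; energies are electronic, at B3LYP-D3(BJ)/def2-SVP, the barrier counted from the complex of the two partners; 0.5 kcal/mol or less counts as about the same.

For this step the calculation gives a barrier of 17.1 kcal/mol in the gas phase.

Acetonitrile lowers the barrier by 0.5 kcal/mol in the conductor-like model and lowers it by 0.9 kcal/mol in SMD: the first counts as about the same as in the gas phase.

On C1, outside the ring of reacting atoms at the saddle point, stands the amide carbon with its boron.

Toluene lowers the barrier by 0.3 kcal/mol in the conductor-like model and lowers it by 0.5 kcal/mol in SMD: both count as about the same as in the gas phase.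

Acetonitrile and toluene leave the barrier about where the other does, 0.2 kcal/mol apart, both in the conductor-like model.

By charge is meant the IAO charge.

The labelled atoms are C6, C3, C5 and C4 of the furan and C1 and C9 of the vinyl group, and at them C6-C9 and C4-C1 form, C3-C5 rises to a double bond, and C6-C3, C5-C4 and C9-C1 each drops to a single bond.

At the transition state the labelled atoms bear 0.12 e more charge, signs aside, than at the reactant end of the path.

Of every 100 steps computed alike whose labelled atoms bear over 0.10 e more charge, signs aside, at the transition state, acetonitrile in the conductor-like model lowers the barrier in 64, leaves it about the same in 21 and raises it in 15: this step is one of the 21 with about the same barrier; in SMD acetonitrile lowers this step's barrier.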